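`C=CC[N+:6](=[CH2:1])[O-:9].N#C[C:7](C#N)=[CH2:8]>>C=CC[N:6]1[CH2:1][C:7](C#N)(C#N)[CH2:8][O:9]1`

`CC[N+:6](=[CH2:1])[O-:9].N#C[C:7](C#N)=[CH2:8]>>CC[N:6]1[CH2:1][C:7](C#N)(C#N)[CH2:8][O:9]1`

Taken from left to right as drawn, the one reaction is a 1,3-dipolar cycloaddition of a nitrone to an alkene and so is the other.

One group on one nitrogen separates the two structures: N6 bears an allyl group in the allyl member and an ethyl group in the ethyl member. The left-hand side of each reaction has two separate molecules. One is the nitrone, with N6 doubly bonded to the methylene carbon C1, a formal positive charge on N6 and a formal negative charge on O9. The other is the alkene, the same molecule in both members, with C7, which bears two cyano groups, doubly bonded to the methylene carbon C8. The right-hand side of each reaction has one molecule, a five-membered ring that runs N6, C1, C7, C8, O9 and closes back on N6. Two bonds are new on that side: C1-C7 and O9-C8. C1-N6 drops to a single bond, and so does C7-C8. The two formal charges are gone. The changed group sits on N6 on both sides, directly on an atom whose bond to C1 changes. On the right-hand side N6 is a ring atom, and the group stands on it outside the ring.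

The same structures, optimised at B3LYP-D3(BJ)/def2-SVP, are used for both kinds of energy, and the harmonic frequencies come from that level; lower means more negative or less positive, and a lower member is named only where the two differ by more than 1.0 kcal/mol; one definition serves both members: right-hand side less left-hand side, taken between the separate, relaxed molecules of the two sides; what is compared throughout is the reaction energy at B3LYP-D3(BJ)/def2-SVP in the gas phase; in the free energies the temperature is 298.15 K and each molecule is an ideal gas at 1 atm; a product that is one molecule has less free motion than the two reactants had, and only the free energy counts that loss of entropy.

The allyl member has a reaction energy of -27.3 kcal/mol in electronic energy, the ethyl member one of -26.1 kcal/mol; the difference comes to 1.2 kcal/mol, and the lower value belongs to the allyl member.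

For the reaction energy in free energy the calculation returns -10.1 kcal/mol for the allyl member and -9.6 kcal/mol for the ethyl member: too close to call, the difference being 0.5 kcal/mol.

Run the ethyl member's reaction forwards and the allyl member's backwards, on paper: the energy of that exchange is the ethyl member's reaction energy less the allyl member's.

On going from electronic energy to free energy the reaction energy of the allyl member shifts by +17.2 kcal/mol, the one of the ethyl member by +16.5 kcal/mol; with its sign, the difference is +1.2 kcal/mol before and +0.5 kcal/mol after the change, 0.7 kcal/mol apart.

Within the class (286 counted pairs from 353 reactions), this change of the kind of energy shifts a reaction energy by 17.5 kcal/mol and the difference within a pair by 0.5 kcal/mol, median sizes; in eight pairs out of ten the difference changes by at most 1.0 kcal/mol; a lower member can be named in electronic energy in 195 pairs: in free energy the same member is lower in 174, the other in none, and the call is too close in 21; that count includes this pair.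

Looking ahead to the next pair of this class, no correction is applied: the difference in electronic energy is taken over in free energy, and eight times out of ten that misses by 1.0 kcal/mol or less; the ranking is kept in 174 of 195 ranked pairs; for a single reaction energy the median shift is 17.5 kcal/mol, two times the difference's 0.5 kcal/mol or more; the accuracy of the harmonic treatment is not what these counts test.

In this pair the difference changes by 0.7 kcal/mol, within the rule's 1.0 kcal/mol; in electronic energy the lower reaction energy belongs to the allyl member; in free energy the call is too close.

How often such an estimate holds was counted on some computed cases of the class; for further cases it may hold less often.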